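`CC[CH:3]=[N+:5]=[N-:9].CCO[C:2]#[CH:4]`

Start with the bonds you have to make: C3-C4 and N9-C2 are the two new ones, and you can find both in the reaction as drawn, `CC[CH:3]=[N+:5]=[N-:9].CCO[C:2]#[CH:4]>>CCO[C:2]1=[CH:4][C@H:3](CC)[N:5]=[N:9]1`. The step drawn here, read from left to right, is a 1,3-dipolar cycloaddition of a diazo compound to an alkyne.

Now read the left side with me, atom by atom. In the diazo partner, C3 carries the ethyl group and one hydrogen, N5 is the central nitrogen with the formal plus charge, and N9 is the terminal nitrogen with the formal minus charge. In the alkyne, C2 carries the ethoxy group and C4 carries the hydrogen, and these two carbons share the triple bond.

Now the right side. C3 is joined to C4 and N9 is joined to C2, which puts the ethoxy-bearing carbon next to a nitrogen and gives the ethyl-bearing carbon the neighbours N5 and C4. Count round the ring and you get five atoms: C2, C4, C3, N5 and N9. Both formal charges are gone from the drawing. Nothing in the drawing has to break outright. C3-N5 drops to a single bond, C4-C2 is triple on the left and double on the right, and N5-N9 is drawn double on both sides. C3 has four different neighbours in the product.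

You will need two conventions from here on. What follows is electronic energy at B3LYP-D3(BJ)/def2-SVP in the gas phase, with each barrier counted from the complex of the two partners, wherever nothing else is named. By bond order is meant the Wiberg bond order in the IAO basis, by charge the IAO charge.

Now fix your eye on C3 and C4, and on N9 and C2, as you walk the path from the reactant end. The point at 4% of the stretch of the path in which the bonds change has an electronic energy at B3LYP-D3(BJ)/def2-SVP in the gas phase of 11.0 kcal/mol above the complex of the two partners, with 2.53 Å for C3-C4 (bond order 0.08), 2.74 Å for N9-C2 (0.06).

Where does the transition state lie? The transition state lies at 25% of the stretch of the path in which the bonds change.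

How high is that point? The calculation gives a barrier of 16.0 kcal/mol in electronic energy above the complex of the two partners at B3LYP-D3(BJ)/def2-SVP in the gas phase. Beside it stands a barrier of 18.7 kcal/mol in electronic energy above the complex of the two partners at ωB97M-V/def2-TZVP//B3LYP-D3(BJ)/def2-SVP in the gas phase.

Is that transition state early or late? Early or late is judged here by the bond orders: on average the two forming bonds have come 23% of their way at the transition state (early under 40%, late over 60%), which makes it early; the place on the way, in per cent of the stretch, is a second measure.

And what do C3-C4 and N9-C2 look like on the other side of the transition state? The point at 74% of the stretch of the path in which the bonds change has an electronic energy at B3LYP-D3(BJ)/def2-SVP in the gas phase of 29.0 kcal/mol below the complex of the two partners, with 1.60 Å for C3-C4 (bond order 0.96), 1.93 Å for N9-C2 (0.72). The path goes on beyond the point at 74% of that stretch: the energy there is still 31.8 kcal/mol above the minimum at the product end of the path. The calculation gives a -60.8 kcal/mol reaction energy in electronic energy between the minima at the two ends of the path at B3LYP-D3(BJ)/def2-SVP in the gas phase.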